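On seeing `CC=C=NCCC` and `CC(C)[C@@H](C)C#N`, the forecaster thought of a group transfer in which a cumulated carbon-nitrogen unit would become a cyano group inside one ring of six reacting atoms. The labelled reaction is `C[CH2:8][CH2:5][N:2]=[C:1]=[CH:7]C>>C[CH:8]([CH3:5])[C@@H:7](C)[C:1]#[N:2]`. The changes can be read off the drawn structures. C8-H8 breaks. C5-N2 breaks. C5-H8 forms. C8-C7 forms. In the product C5 is a methyl carbon on C8, and C7 carries the cyano carbon C1.

The forecaster reasoned that the cyano group would be a strong driving force and that the product should lie below the reactant. It reasoned, all the same, that two sigma bonds would have to be given up while the new carbon-carbon bond would only be beginning to close across the ring. The forecaster argued that rearrangements of this kind should be slow in the gas phase, and it expected the barrier to follow from that demand. The forecaster assumed that the methyl group on C8 would steady developing radical or cationic character and so should take something off the barrier. The forecaster thought that the methyl group on C7 would get in the way of the closure to a slight degree. As to the geometry, the forecaster pictured a roughly synchronous saddle point, in which the carbon-nitrogen bond would be stretched, the carbon-carbon contact would still be long and the hydrogen would sit roughly between its two carbons. From that even spread the forecaster concluded that the transition state would be central.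

The geometry of the saddle point comes before the energies. The calculation gives 1.31 Å for C8-H8 and 2.29 Å for C5-N2 and 1.36 Å for C5-H8 and 2.57 Å for C8-C7 at the transition state. For reference, the calculation gives C5-N2 at 1.47 Å in the reactant as the data set optimised it and C8-C7 at 1.56 Å in the product as the data set optimised it. The saddle point has a single imaginary frequency of 1143i cm-1.

How far each bond has changed is a matter of bond orders; bond orders are Wiberg bond orders in the IAO basis and charges are IAO charges, at B3LYP-D3(BJ)/def2-SVP on the data set's geometries. For the two bonds that break, the calculation gives this comparison: the bond order of C8-H8 at the transition state, 0.48, is larger than that of C5-N2, 0.25. For the two bonds that form, the bond order of C5-H8 at the transition state, 0.42, is larger than that of C8-C7, 0.23. Expressed as shares of the change between reactant and product, C5-N2 has made 74% of its change in bond order at the transition state, and C8-C7 has made 24% of its change in bond order. The saddle point is thus less synchronous than the forecaster pictured, with C5-N2 ahead of C8-C7. The two bonds to H8 give these shares: C8-H8 has made 49% of its change in bond order, and C5-H8 has made 43% of its change in bond order. Over the whole set, the four forming and breaking bonds have made 48% of their change in bond order on average. The cumulated unit is described by a C1-N2 bond order of 2.47 and a C7-C1 bond order of 1.43. The charges on the two atoms of the breaking carbon-nitrogen bond can be set side by side in the two pictures. The calculation gives N2 with a charge of -0.24 e in the reactant as the data set optimised it and C5 with a charge of -0.13 e. At the saddle point it gives N2 with a charge of -0.36 e at the transition state and C5 with a charge of -0.24 e.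

The question of height needs a convention: the level is B97-D3/def2-mSVP in the gas phase and the energies are given in electronic energy, unless something else is named; a barrier is counted from the reactant as the data set optimised it. The data set of Grambow, Pattanaik and Green gives the geometries and the energies at B97-D3/def2-mSVP; ours, on these geometries, are the bond orders, the charges and any energy named at B3LYP-D3(BJ)/def2-SVP; for the saddle point the set checked that the motion of the imaginary mode fits the bonds that change, and it reports no path followed down from it. The data set lists this step in the opposite direction: the side told here as the reactant is the one that it lists as the product, and the barrier told here is counted from the data set's own energies of the saddle point and of that side. For the step as told here the calculation gives a barrier in electronic energy at B97-D3/def2-mSVP in the gas phase (above the reactant as the data set optimised it) that comes to 66.4 kcal/mol. On the same geometries it gives a barrier in electronic energy at B3LYP-D3(BJ)/def2-SVP//B97-D3/def2-mSVP in the gas phase (above the reactant as the data set optimised it) that comes to 72.8 kcal/mol. Between the two sides the calculation gives a -25.9 kcal/mol reaction energy in electronic energy at B97-D3/def2-mSVP in the gas phase (between the two sides as the data set optimised them). For the back reaction it gives a reverse barrier in electronic energy at B97-D3/def2-mSVP in the gas phase (above the product as the data set optimised it) that comes to 92.3 kcal/mol.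

The verdicts can now be taken item by item. On the breaking carbon-nitrogen bond: the blind forecast of 2.05 Å for C5-N2 at the transition state is 0.24 Å shorter than the calculated value. On the forming carbon-carbon bond: the forecast of 2.20 Å for C8-C7 is 0.37 Å shorter than the calculated value. On the position of the saddle point: the blind forecast that the transition state would be central holds: the transition state is central. On the barrier: the blind forecast of 38.0 kcal/mol for the barrier in electronic energy at B97-D3/def2-mSVP in the gas phase (above the reactant as the data set optimised it) lies 28.4 kcal/mol under the calculated value.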